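`C[C@H:7]1[CH:4]=[CH:3][CH2:1][N:6]=[N:9]1>>C/[CH:7]=[CH:4]\[CH:3]=[CH2:1].[N:6]#[N:9]`

`CC(=O)[C@@H:7]1[CH:4]=[CH:3][CH2:1][N:6]=[N:9]1>>CC(=O)/[CH:7]=[CH:4]\[CH:3]=[CH2:1].[N:6]#[N:9]`

Read from left to right, both reactions drawn here are of one class: each is a retro-Diels-Alder loss of dinitrogen from a 3,6-dihydropyridazine to a diene.

The methyl member and the acetyl member share one ring skeleton and one set of bond changes. Each reactant is a six-membered ring of four carbon atoms and two nitrogen atoms. Around this ring, a double bond joins N6 and N9, a second double bond joins C4 and C3, the methylene carbon C1 links C3 to N6, and C7 links C4 to N9. In both reactions, C7-N9 breaks and C1-N6 breaks. C7-C4 rises to a double bond, C3-C1 rises to a double bond, C4-C3 drops to a single bond, and N6-N9 becomes the triple bond of dinitrogen. The one group that is changed stands on C7, an atom that loses its bond to N9: a methyl group in the methyl member, an acetyl group, attached through its carbonyl carbon, in the acetyl member. The products are dinitrogen and an open-chain diene that carries this group on its C7 end.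

Both members' barriers are counted from the reactant at its lowest located minimum; gaps of 1.0 kcal/mol or less are left uncalled; no structure is optimised anew for the other kind of energy: geometries and harmonic frequencies are those of B3LYP-D3(BJ)/def2-SVP; the barriers are told at B3LYP-D3(BJ)/def2-SVP, in the gas phase, all of them; a zero-point-corrected energy holds the electronic energy and the zero-point energy of the harmonic vibrations. In electronic energy the barrier is 11.9 kcal/mol for the methyl member and 7.5 kcal/mol for the acetyl member, a gap of 4.4 kcal/mol with the acetyl member as the lower. The methyl member comes to a barrier of 9.9 kcal/mol in the zero-point-corrected energy, the acetyl member to one of 6.3 kcal/mol; the acetyl member's is the lower by 3.6 kcal/mol. With the change of the kind of energy the methyl member's barrier moves by -2.0 kcal/mol and the acetyl member's by -1.2 kcal/mol; taken as the acetyl member's barrier less the methyl member's, the gap is -4.4 kcal/mol in electronic energy and -3.6 kcal/mol in the zero-point-corrected energy, a move of 0.8 kcal/mol. Across 315 counted pairs of 253 reactions in this class, a barrier's move has a median size of 1.8 kcal/mol, a gap's move one of 0.1 kcal/mol, and eight of ten gaps move by no more than 0.3 kcal/mol; among the 144 pairs with a called gap in electronic energy the order is the same in the zero-point-corrected energy for 131, the other way round for none and too close to call for 13; this pair is among those counted. When a further pair of the class is taken up, the gap in the zero-point-corrected energy is usually found within 0.3 kcal/mol of the gap in electronic energy; a barrier by itself moves by 1.8 kcal/mol in the median, at least twice as far as a gap (0.1 kcal/mol); the 0.3 kcal/mol comes from the spread of the gaps' moves and holds nothing of the error of the harmonic treatment. Worked on this pair: a move of 0.8 kcal/mol, beyond the 0.3 kcal/mol that eight of ten keep; the pair's order holds: the acetyl member has the lower barrier in electronic energy and in the zero-point-corrected energy.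

How often such an estimate holds was counted on some computed cases of the class; for further cases it may hold less often.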